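Let's begin with what the two paths have in common. Both start from the same skeleton, a ring of four carbons, and you can read it off the drawing: `O=[C:2]1[CH:8]=[C:1](C(F)(F)F)[C@H:6]1C1OCCO1`. Walk round it with me. C2 carries the carbonyl oxygen, C8 carries a hydrogen and is double-bonded to C1, and C1 carries the trifluoromethyl group. C6 carries a hydrogen and a dioxolane ring, joined through the carbon between its two oxygens, and C6 is bonded back to C2. For the E-alkene path the reactant is drawn with the opposite configuration at C6: `O=C1C=C(C(F)(F)F)[C@@H]1C1OCCO1`. The two drawings are mirror images, and either enantiomer can take either path.

What happens to this ring? On the Z-alkene path the step runs like this: `O=[C:2]1[CH:8]=[C:1](C(F)(F)F)[C@H:6]1C1OCCO1>>O=[C:2]=[CH:8]/[C:1](C(F)(F)F)=[CH:6]/C1OCCO1`. C2-C6 breaks and the ring opens. C2-C8 rises to a double bond, C1-C6 rises to a double bond, and C8-C1 drops to a single bond. C2 then carries two double bonds, one to oxygen and one to C8. The E-alkene path changes the same bonds.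

Where, then, is the fork? It lies in the new double bond between C1 and C6. The Z-alkene path ends in `O=C=C/C(=C/C1OCCO1)C(F)(F)F`, with the trifluoromethyl group and the dioxolane ring on the same side of that bond. The E-alkene path ends in `O=C=C/C(=C\C1OCCO1)C(F)(F)F`, with those two groups on opposite sides.

You will need one definition for what comes next: by bond order is meant the Wiberg bond order in the IAO basis, at B3LYP-D3(BJ)/def2-SVP. Now you have three open questions. How far has the breaking bond come at each transition state? How high is each barrier? What separates the two transition states?

Take the breaking bond on each path in turn. On the Z-alkene path, C2-C6 has made 55% of its change in bond order at the Z-alkene transition state. On the E-alkene path, C2-C6 has made 61% of its change in bond order at the E-alkene transition state.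

Now for the energies, and here is how they are counted: here the level is ωB97M-V/def2-TZVP//B3LYP-D3(BJ)/def2-SVP in the gas phase, energies are told in electronic energy and a barrier is measured from the reactant at its lowest located minimum, save where something else is named. How high are the two barriers? From the Z-alkene path to the E-alkene path the barrier in electronic energy above the reactant at its lowest located minimum at ωB97M-V/def2-TZVP//B3LYP-D3(BJ)/def2-SVP in the gas phase goes up by 1.5 kcal/mol, from 29.4 kcal/mol to 30.9 kcal/mol. What is the verdict on the pair? The Z-alkene path is favoured over the E-alkene path, of the paths computed.

What separates the transition states? Go back to the breaking bond: the share of its change in bond order that C2-C6 has made at the E-alkene transition state, 61%, is larger than that at the Z-alkene transition state, 55%. Where does each one stand along its path? The Z-alkene transition state is central, and the E-alkene transition state is late.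

And how do the products compare with the reactant? The reaction energy in electronic energy between the reactant and the product, each at its lowest located minimum at ωB97M-V/def2-TZVP//B3LYP-D3(BJ)/def2-SVP in the gas phase on the E-alkene path, -1.7 kcal/mol, is lower than that on the Z-alkene path, 0.9 kcal/mol.

How far does the gap between the barriers hang on the level? Set this beside the gap you have already seen: the barrier in electronic energy above the reactant at its lowest located minimum at B3LYP-D3(BJ)/def2-SVP in the gas phase on the Z-alkene path, 26.8 kcal/mol, and that on the E-alkene path, 27.3 kcal/mol, are about the same.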